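`CC(C)(C)OC(=O)C[S:4][O:8][CH2:3][C:1]#[CH:7]`

Sulfur S4 in the starting material carries two groups: on one side a methylene whose neighbour is the carbonyl carbon of a tert-butyl ester, on the other side oxygen O8. O8 is bonded to S4 and to C3, a methylene carbon. C3 is joined to C1, and C1 is triply bonded to C7, the end of the chain, which carries one hydrogen. The reaction as drawn is `CC(C)(C)OC(=O)C[S:4][O:8][CH2:3][C:1]#[CH:7]>>CC(C)(C)OC(=O)C[S@@:4]([CH:7]=[C:1]=[CH2:3])=[O:8]`. The step drawn here, read from left to right, is a [2,3]-sigmatropic rearrangement of a propargylic sulfenate to an allenyl sulfoxide.

The reacting atoms are S4, O8, C3, C1 and C7, a chain whose two ends, S4 and C7, carry no bond to each other in the starting material. The ester and its methylene stay as they are on both sides of the arrow. In the step, the new bond is C7-S4. The bond C3-O8 breaks, so O8 stays on sulfur alone and C3 keeps C1 as its one carbon neighbour. C1-C3, a single bond on the left, rises to a double bond. O8-S4 rises to a double bond as well. C7-C1, a triple bond on the left, is drawn as a double bond on the right. At the saddle point the reacting atoms form a ring of five atoms. New in the product are the sulfur-oxygen double bond and an allene end on sulfur: C7 bears S4 and one hydrogen, C1 bears no hydrogen, and C3 is a methylene end. The product is drawn with one defined configuration at S4.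

On geometries from B3LYP-D3(BJ)/def2-SVP throughout: electronic energies in the gas phase, with barriers from the reactant at its lowest located minimum. 22.9 kcal/mol at B3LYP-D3(BJ)/def2-SVP, 24.6 kcal/mol at ωB97M-V/def2-TZVP: this step's barrier moves by +1.7 kcal/mol between the two. Eight of ten of the 65 steps of its class computed alike show a move between 0.0 kcal/mol and +2.8 kcal/mol, with a median of +1.4 kcal/mol: this step lies inside that span. In eight of ten or more of these steps the class's median, added to the barrier at B3LYP-D3(BJ)/def2-SVP, gave the barrier at ωB97M-V/def2-TZVP to within 1.4 kcal/mol: on a next step of the class computed alike allow for that much. This step's own sum, 24.3 kcal/mol, misses its barrier at ωB97M-V/def2-TZVP by 0.3 kcal/mol: within the allowance; taken as it is, the barrier at B3LYP-D3(BJ)/def2-SVP misses that at ωB97M-V/def2-TZVP by 1.7 kcal/mol; this step is one of the 65 steps counted.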